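In `C[Si-:7](C)[S@H+:5]CCC(F)(F)F>>C[SiH:7](C)[S:5]CCC(F)(F)F`, the bond to be made is Si7-H5 and the bond to be broken is S5-H5.

As drawn, from left to right, this step is a shift of a hydrogen from sulfur to silicon in the Lewis adduct of a silylene with a single thiol molecule, the second half of the insertion into the S-H bond, computed in the gas phase.

The reactant is a single molecule that bears two formal charges, negative at Si7 and positive at S5. Each of these two atoms has three bonds as drawn. Si7 carries two methyl groups. S5 carries H5 and a carbon chain of two methylene groups that ends in a trifluoromethyl group, and the labelled drawing specifies a configuration at S5. The product is again a single molecule, and it bears no formal charge. On the product side Si7 has four bonds, the new one being Si7-H5, while S5 has two bonds, S5-H5 being gone. The drawing of the product specifies no configuration at S5. In both drawings Si7 and S5 are directly joined, so H5 changes its partner between two neighbouring atoms. The reacting atoms are therefore Si7, S5 and H5 alone, and no carbon atom has a bond that forms or breaks.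

Both reaction energies are taken between the reactant and the product, each at its lowest located minimum, the reactant side's energy being taken off the product side's; in this class one molecule becomes another; the level is B3LYP-D3(BJ)/def2-SVP in the gas phase, for geometries and harmonic frequencies too. The correction of this step is +0.9 kcal/mol: its reaction energy is -52.5 kcal/mol in electronic energy and -51.6 kcal/mol with zero-point energy. The correction is a change in zero-point energy, the energy that every vibration keeps even at absolute zero: as many molecules leave as entered, and what changes is how stiff the vibrations are. Class aside, over 17,607 computed steps in which one molecule becomes another, none larger than 26 non-hydrogen atoms, the middle one of the corrections is 0.0 kcal/mol; four in five stay between -0.9 kcal/mol and +1.9 kcal/mol; for a step whose class is not counted, that gives the rule by the count of molecules: the electronic reaction energy as it stands, margin 1.9 kcal/mol. In this one class 141 steps are counted: median correction +0.8 kcal/mol, four fifths of them between +0.7 kcal/mol and +1.0 kcal/mol; this step lies inside that range. The reaction energy with zero-point energy of a further step of this class is estimated as its electronic reaction energy plus 0.8 kcal/mol, the margin being 0.2 kcal/mol, and at least four in five of the counted corrections lie that near the median; the two margins come from how far the corrections scatter; the error of the level itself is in neither. This step by the count of molecules: -52.5 kcal/mol unchanged, against -51.6 kcal/mol from the calculation, a gap of 0.9 kcal/mol, inside the count's margin of 1.9 kcal/mol. The class's rule yields -52.5 kcal/mol plus 0.8 kcal/mol, that is -51.7 kcal/mol, and leaves 0.1 kcal/mol to the computed -51.6 kcal/mol: inside the class's margin of 0.2 kcal/mol; here the class's rule comes nearer.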